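`C[N:8]=[N+:9]=[N-:5].Fc1c(F)c(F)c(C[C:4]#[CH:3])c(F)c1F`

Notes to self, starting from the drawing. The azide carries a methyl group on N8, and N5 is its bare end. On the alkyne, C3 bears a hydrogen, while C4 carries a methylene that links it to a pentafluorophenyl ring. The reaction as drawn: `C[N:8]=[N+:9]=[N-:5].Fc1c(F)c(F)c(C[C:4]#[CH:3])c(F)c1F>>C[n:8]1[n:9][n:5][cH:3][c:4]1Cc1c(F)c(F)c(F)c(F)c1F`

As drawn, from left to right, this step is a 1,3-dipolar cycloaddition of an azide to an alkyne.

Two bonds form, N8-C4 and N5-C3. The product ring holds five atoms, and the methyl group and the methylene end up on neighbouring ring atoms.

What would one guess from this alone? The forecaster reasoned that both new bonds would form in one transition state with no intermediate. It reasoned that the barrier would pay for bending azide and alkyne toward each other before the new ring could pay anything back. The forecaster judged that the methylene would insulate the alkyne from the fluorinated ring. It expected N8 to have a harder approach to C4, the carbon carrying that substituent. Neither partner should offer real electronic acceleration. For the overall energy, the forecaster reasoned that one carbon-carbon pi bond and one nitrogen-nitrogen pi bond would be traded for the two new bonds. It expected an exothermic step, with some of the gain lost to the methyl group pressing against the methylene.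

Now the calculation. The setting, unless another is named: electronic energy, ωB97M-V/def2-TZVP//B3LYP-D3(BJ)/def2-SVP, the gas phase, with a barrier measured from the separated molecules. The saddle point comes out as a 19.2 kcal/mol barrier above the separated molecules, in electronic energy at ωB97M-V/def2-TZVP//B3LYP-D3(BJ)/def2-SVP in the gas phase. On the height of this saddle point, the blind forecast of 27.5 kcal/mol for the barrier in electronic energy above the separated molecules at ωB97M-V/def2-TZVP//B3LYP-D3(BJ)/def2-SVP in the gas phase lies 8.3 kcal/mol over the calculated value.

Next, the kinds of energy, one at a time. Adding vibrational zero-point terms gives a 20.1 kcal/mol barrier above the separated molecules, in electronic energy with zero-point energy at ωB97M-V/def2-TZVP//B3LYP-D3(BJ)/def2-SVP in the gas phase. Enthalpy comes to a 19.6 kcal/mol barrier above the separated molecules, in enthalpy at ωB97M-V/def2-TZVP//B3LYP-D3(BJ)/def2-SVP in the gas phase. Free energy stands at a 32.2 kcal/mol barrier above the separated molecules, in free energy (harmonic, 1 atm) at ωB97M-V/def2-TZVP//B3LYP-D3(BJ)/def2-SVP in the gas phase.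

The treatment of low modes after Grimme gives each vibration an entropy between that of a harmonic oscillator and that of a free rotor, closer to the rotor the softer the vibration, while zero-point energy and enthalpy stay harmonic. This treatment yields a 33.3 kcal/mol barrier above the separated molecules, in free energy (low modes after Grimme, 1 atm) at ωB97M-V/def2-TZVP//B3LYP-D3(BJ)/def2-SVP in the gas phase. Switching the standard state brings a 31.4 kcal/mol barrier above the separated molecules, in free energy (low modes after Grimme, 1 M) at ωB97M-V/def2-TZVP//B3LYP-D3(BJ)/def2-SVP in the gas phase.

Then the zero of the count. The path itself starts from the complex of azide and alkyne, and from that minimum the calculation has a 25.2 kcal/mol barrier above the complex of the two partners, in electronic energy at ωB97M-V/def2-TZVP//B3LYP-D3(BJ)/def2-SVP in the gas phase. The free-energy counterpart from this same start is a 26.0 kcal/mol barrier above the complex of the two partners, in free energy (low modes after Grimme, 1 M) at ωB97M-V/def2-TZVP//B3LYP-D3(BJ)/def2-SVP in the gas phase.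

Last, where the step leads. The path ends with a reaction energy that comes to -70.4 kcal/mol between the minima at the two ends of the path, in electronic energy at ωB97M-V/def2-TZVP//B3LYP-D3(BJ)/def2-SVP in the gas phase. The geometry method gives a reaction energy that comes to -68.7 kcal/mol between the minima at the two ends of the path, in electronic energy at B3LYP-D3(BJ)/def2-SVP in the gas phase. The step also has a reaction energy that comes to -76.4 kcal/mol between the separate, relaxed molecules of the two sides, in electronic energy at ωB97M-V/def2-TZVP//B3LYP-D3(BJ)/def2-SVP in the gas phase. The blind forecast of -53.0 kcal/mol for the reaction energy in electronic energy between the separate, relaxed molecules of the two sides at ωB97M-V/def2-TZVP//B3LYP-D3(BJ)/def2-SVP in the gas phase lies 23.4 kcal/mol over the calculated value.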